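At the saddle point of this step, how far has each new bond come? The step as drawn is `C/[C:6](C1OCCO1)=[S+:4]\[O-:8].CO[C:5]#[CH:1]>>CO[C:5]1=[CH:1][O:8][S:4][C@:6]1(C)C1OCCO1`. The step drawn here, read from left to right, is a 1,3-dipolar cycloaddition of a sulfine (a thiocarbonyl oxide) to an alkyne. This sulfine has two forms, and this step starts from the one with the larger group on carbon across from the oxygen; its barrier and reaction energy count from that form alone. Partner A is `C/[C:6](=[S+:4]\[O-:8])C1OCCO1`, which bears S4, C6 and O8, and partner B is `[CH:1]#[C:5]OC`, which bears C1 and C5.

Start with what the drawing settles. In partner A, C6 carries a methyl group and a ring with two oxygen atoms, and it is double-bonded to S4. S4 bears the formal positive charge, and O8, attached to S4, bears the formal negative charge. In partner B, C5 carries a methoxy group and C1 carries a hydrogen atom. Two bonds form, C6-C5 and O8-C1. C6-S4 drops to a single bond, and the triple bond C5-C1 drops to a double bond.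

How far apart are the atoms that must bond at the transition state? The optimised structure has 2.18 Å for C6-C5 and 2.21 Å for O8-C1 at the transition state, and it carries a single imaginary frequency of 444i cm-1. How is that motion shared between the two new bonds? Of the stretching of the two forming bonds in the imaginary mode, C6-C5 makes up 60%.

A distance leaves open how much bonding exists at that point, and that needs a further measure. Bond orders are Wiberg bond orders in the IAO basis and charges are IAO charges, at B3LYP-D3(BJ)/def2-SVP. The bond order of C6-C5 at the transition state, 0.34, and that of O8-C1, 0.30, are about the same. As for progress, C6-C5 stands at 35% of its change in bond order at the transition state, and O8-C1 stands at 28% of its change in bond order. The two forming bonds have made 32% of their change in bond order on average, with a synchronicity of 0.90 at the transition state.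

What of the bonds already in place? The same structure holds a C6-S4 bond order of 1.29 at the transition state, a C5-C1 bond order of 2.36 and an S4-O8 bond order of 1.17. Where does that put the saddle point between the two ends of the path? The transition state is early, and along the path the bonds change in one stage.

Does either partner hand charge to the other by this point? The structure carries a net charge of -0.01 e on partner A at the transition state and a net charge of 0.01 e on partner B at the transition state.

The cost is still unknown. Energies are given in electronic energy at ωB97M-V/def2-TZVP//B3LYP-D3(BJ)/def2-SVP in the gas phase and a barrier is counted from the complex of the two partners, unless something else is named. How high is the climb to this structure? The calculation gives a barrier that comes to 30.1 kcal/mol in electronic energy above the complex of the two partners at ωB97M-V/def2-TZVP//B3LYP-D3(BJ)/def2-SVP in the gas phase. And where does the step end? The ring product `COC1=COS[C@]1(C)C1OCCO1` comes with a reaction energy of -50.9 kcal/mol in electronic energy between the minima at the two ends of the path at ωB97M-V/def2-TZVP//B3LYP-D3(BJ)/def2-SVP in the gas phase.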